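Six reacting atoms form the ring in which the bonds change at the saddle point of this step: `C/[CH:5]=[CH:7]\[CH:3]=[CH2:8].CCC/[CH:1]=[N:2]/C>>CCC[C@H:1]1[CH2:8][CH:3]=[CH:7][C@H:5](C)[N:2]1C`. Going round that ring, the atoms are C8, C3, C7 and C5 of `C=C/C=C\C`, then N2 and C1 of `CCC/C=N/C`.

As drawn, from left to right, this step is a hetero-Diels-Alder reaction of a diene with a heterodienophile.

Which bonds does the drawing ask to change? C8 and C5 are the two ends of the diene, while C1 and N2 are the two atoms of the carbon-nitrogen double bond. C8-C1 forms and C5-N2 forms, and these two new bonds close the ring of `CCC[C@H:1]1[CH2:8][CH:3]=[CH:7][C@H:5](C)[N:2]1C`. In the drawing, C1-N2 drops to a single bond, as do C8-C3 and C7-C5, and C3-C7 rises to a double bond.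

What shape does the saddle point take? With the propyl group on C1 as the reference group, it is endo.

Where do the structures come from? The saddle point and the minima on both sides were optimised at B3LYP-D3(BJ)/def2-SVP, in the gas phase. Every other level here is a single point on those geometries.

How high is the barrier, and how much energy lies between the two sides? For the energies that come next, here the level is B3LYP-D3(BJ)/def2-SVP in the gas phase, energies are told in electronic energy and a barrier is measured from the separated molecules, save where something else is named. The calculation gives a 29.0 kcal/mol barrier above the separated molecules, in electronic energy at B3LYP-D3(BJ)/def2-SVP in the gas phase. The whole step carries a reaction energy that comes to -31.2 kcal/mol between the separate, relaxed molecules of the two sides, in electronic energy at B3LYP-D3(BJ)/def2-SVP in the gas phase.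

What comes of those structures at the next level? The single point on the saddle point yields a 31.2 kcal/mol barrier above the separated molecules, in electronic energy at M06-2X/6-31G(d)//B3LYP-D3(BJ)/def2-SVP in the gas phase. For the two sides there is a reaction energy that comes to -37.4 kcal/mol between the separate, relaxed molecules of the two sides, in electronic energy at M06-2X/6-31G(d)//B3LYP-D3(BJ)/def2-SVP in the gas phase. As for the shift in the barrier, with B3LYP-D3(BJ)/def2-SVP as the reference, M06-2X/6-31G(d)//B3LYP-D3(BJ)/def2-SVP gives a barrier, counted from the separated molecules, that is 2.2 kcal/mol higher, in electronic energy in the gas phase.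

And at the remaining level? Here the saddle point comes out with a 34.3 kcal/mol barrier above the separated molecules, in electronic energy at ωB97X-D/6-311+G(d,p)//B3LYP-D3(BJ)/def2-SVP in the gas phase. Between the two sides stands a reaction energy that comes to -34.2 kcal/mol between the separate, relaxed molecules of the two sides, in electronic energy at ωB97X-D/6-311+G(d,p)//B3LYP-D3(BJ)/def2-SVP in the gas phase. For the shift in the barrier once more, with B3LYP-D3(BJ)/def2-SVP as the reference, ωB97X-D/6-311+G(d,p)//B3LYP-D3(BJ)/def2-SVP gives a barrier, counted from the separated molecules, that is 5.3 kcal/mol higher, in electronic energy in the gas phase.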